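Question: in `COC(OC)[C:8]#[N+:9][S-:5].FC(F)(F)[C:2]#[CH:1]>>COC(OC)[c:8]1[n:9][s:5][cH:1][c:2]1C(F)(F)F`, which bonds among C8, N9, S5, C1 and C2 have to be made, and which are gone on the product side?

As drawn, from left to right, this step is a 1,3-dipolar cycloaddition of a nitrile sulfide to an alkyne.

Two bonds have to be made: C8-C2 forms, and S5-C1 forms. No pair of atoms bonded on the left stands unbonded on the right; what is gone is multiple-bond character at two places. C8-N9 is a triple bond on the left and a double bond of the ring in the Kekulé drawing of the product. C2-C1 is likewise a triple bond on the left and the other double bond of the ring in that drawing.

One reactant, `COC([C:8]#[N+:9][S-:5])OC`, is the nitrile sulfide, with a positive formal charge on N9 and a negative one on the terminal atom S5. C8 carries a dimethoxymethyl group. The other reactant, `[CH:1]#[C:2]C(F)(F)F`, is trifluoropropyne, a terminal alkyne: C1 carries a hydrogen and C2 a trifluoromethyl group. The product, `COC(OC)[c:8]1[n:9][s:5][cH:1][c:2]1C(F)(F)F`, is an isothiazole, a five-membered ring with nitrogen and sulfur as neighbours, and both formal charges are gone. The trifluoromethyl-bearing C2 is bonded to C8, and the hydrogen-bearing C1 to S5. The dimethoxymethyl and trifluoromethyl groups stand on adjacent ring carbons.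

In this class two molecules become one; everything here is at B3LYP-D3(BJ)/def2-SVP in the gas phase, the geometries and harmonic frequencies too; a reaction energy here is the product side's energy less the reactant side's, taken between the separate, relaxed molecules of the two sides; each species counts as an ideal gas at 1 atm, 298.15 K. A correction of +18.5 kcal/mol leads from this step's reaction energy of -90.6 kcal/mol in electronic energy to -72.1 kcal/mol in free energy. The entropy term alone comes to +15.6 kcal/mol: the product is one molecule where two moved and turned freely, and that motion is now vibration; beside the entropy term stands +2.9 kcal/mol of zero-point energy and thermal enthalpy. Over all 22,021 computed steps in which two molecules become one, whatever their class, none larger than 28 non-hydrogen atoms, the corrections centre on a median of +18.1 kcal/mol, with four in five between +16.1 kcal/mol and +19.7 kcal/mol; for a similar step of a class not counted here: add 18.1 kcal/mol to its electronic reaction energy; margin 2.0 kcal/mol. That margin comes from the classes counted, most of them cycloadditions, and does not hold for every class: many steps that join two molecules add only about 15 kcal/mol. +17.4 kcal/mol is the median correction of 396 counted steps of this one class; four in five of them lie from +15.9 kcal/mol to +19.4 kcal/mol; the step told here stands inside that range. The reaction energy in free energy of a further step of this class is estimated by its electronic reaction energy plus 17.4 kcal/mol, the margin being 2.0 kcal/mol, as far as that range reaches from the median; the two margins come from how far the corrections scatter; the error of the level itself is in neither. Here the rule by the count of molecules yields -72.5 kcal/mol and the calculation -72.1 kcal/mol: a gap of 0.4 kcal/mol, inside that rule's margin of 2.0 kcal/mol. By the class's rule the estimate is -90.6 kcal/mol plus 17.4 kcal/mol, or -73.2 kcal/mol: a gap of 1.1 kcal/mol to the computed -72.1 kcal/mol, inside that rule's margin of 2.0 kcal/mol; of the two the rule by the count of molecules lands nearer.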